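As drawn, the reaction is `[CH3:8][OH:1].CC(C)(c1cccc(Cl)c1)[CH:6]=[O:9]>>[CH2:8]=[O:1].CC(C)(c1cccc(Cl)c1)[CH2:6][OH:9]`. As drawn, from left to right, this step is an uncatalysed transfer of two hydrogens from an alcohol to a carbonyl group. The alcohol `[CH3:8][OH:1]` is methanol: one carbon, C8, joined to the hydroxyl oxygen O1. C8 bears three hydrogens, of which H8 is the one that moves, and O1 bears H1. These atoms make up the whole molecule, so the alkyl part of this alcohol is a bare methyl group. The carbonyl partner `CC(C)([CH:6]=[O:9])c1cccc(Cl)c1` is an aldehyde. Its carbonyl carbon C6 bears one hydrogen and is double-bonded to O9. The remaining bond of C6 goes to a quaternary carbon, which carries two methyl groups and an aryl ring. That ring holds a chlorine atom meta to the quaternary carbon. O9 carries nothing beyond C6, so every substituent of the aldehyde lies on the carbon side of the carbonyl group.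

Two bonds form and two break across the pair of molecules, and two further bonds change order. H8 is bound to C8 on the left and to C6 on the right: the H8-C8 bond breaks and the H8-C6 bond forms. H1 is bound to O1 on the left and to O9 on the right: the O1-H1 bond breaks and the H1-O9 bond forms. Within the alcohol, C8-O1 rises to a double bond; within the aldehyde, C6-O9 drops to a single bond. The two unnamed hydrogens on C8 and the hydrogen on C6 stay where they are drawn, and the aryl ring, the methyl groups and the chlorine atom take part in none of the changes. New on the right are formaldehyde `[CH2:8]=[O:1]`, whose C8 now bears two hydrogens and a double bond to O1, and the primary alcohol `CC(C)([CH2:6][OH:9])c1cccc(Cl)c1`, whose C6 now bears two hydrogens and whose O9 now bears the former H1 as a hydroxyl group.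

Both barriers count from the separated molecules, at B3LYP-D3(BJ)/def2-SVP, with geometries and harmonic frequencies of that level, as ideal gases at 298.15 K and 1 atm each; in this class two molecules meet at the saddle point. Added here are the changes in zero-point energy and thermal enthalpy and the entropy term, which is minus the temperature times the change in entropy. The barrier goes from 21.5 kcal/mol in electronic energy to 31.5 kcal/mol in free energy: by +10.0 kcal/mol. Two molecules become one unit at the saddle point, so free motion turns into vibration: the entropy term alone comes to +13.4 kcal/mol. In the 91 reactions counted for this class the median correction is +9.7 kcal/mol, four in five from +8.9 kcal/mol to +10.4 kcal/mol; here it lies inside that range. For a further reaction of the class: its electronic barrier plus 9.7 kcal/mol, margin 0.8 kcal/mol: enough in at least four of five counted reactions. 21.5 kcal/mol plus 9.7 kcal/mol makes 31.2 kcal/mol; computed: 31.5 kcal/mol; the gap, 0.3 kcal/mol, lies inside the margin. On the same geometries the more reliable ωB97M-V/def2-TZVP gives this step an electronic barrier of 30.5 kcal/mol.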